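Take nothing on trust, and start at the reactant end of the path, where every bond stands as drawn. The step to test is `C[C:2]1=[C:10](Br)[C@@:5]2(C(F)(F)F)[C:4](=O)[O:9][C@@H:6]1[CH:3]=[CH:8]2>>O=[C:4]=[O:9].C[c:2]1[cH:6][cH:3][cH:8][c:5](C(F)(F)F)[c:10]1Br`. The step drawn here, read from left to right, is a retro-Diels-Alder loss of carbon dioxide from the bicyclic adduct of a 2-pyrone and an alkyne.

Read the reactant atom by atom. C5 carries the trifluoromethyl group and is joined to C4, C8 and C10. C6 carries one hydrogen and is joined to O9, C3 and C2. These two carbons are the bridgeheads of the bicyclic skeleton, and three bridges run between them: C10 and C2 with a double bond between them, C8 and C3 with a double bond between them, and the ester link of C4 and O9. C10 bears the bromine, C2 the methyl group, and C4 the carbonyl oxygen. Any two bridges close a six-membered ring.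

Now check the right side of the arrow. Carbon dioxide holds C4, O9 and the carbonyl oxygen. The six carbons C2, C6, C3, C8, C5 and C10 make up the benzene ring, which keeps the bromine, the methyl group and the trifluoromethyl group. Two bonds break as drawn, C5-C4 and C6-O9, and these are the two that tie the bridge of C4 and O9 to the rest. The drawing shows which bonds must go. It gives no length and no height, and those have to come from the calculation.

First, the terms. Energies are given in electronic energy at B3LYP-D3(BJ)/def2-SVP in the gas phase, unless something else is named, and a barrier is counted from the minimum at the reactant end of the path. Bond orders are Wiberg bond orders in the IAO basis. Along the path the bonds change in one stage.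

How long are C5-C4 and C6-O9 on the way to the transition state? At 24% of the stretch of the path in which the bonds change the electronic energy at B3LYP-D3(BJ)/def2-SVP in the gas phase is 13.7 kcal/mol above the minimum at the reactant end of the path, with C5-C4 at 1.72 Å (bond order 0.72), C6-O9 at 1.80 Å (0.61).

Where, then, does the transition state lie? The transition state comes at 36% of the stretch of the path in which the bonds change.

And how is it to be graded by the bonds themselves? Judged by how far the bond changes have come at the transition state, 41% on average (under 40% early, over 60% late), the transition state is central; the per cent of the stretch says where it lies on the way, which is another measure.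

How high does it stand? The calculation finds a 15.9 kcal/mol barrier in electronic energy above the minimum at the reactant end of the path at B3LYP-D3(BJ)/def2-SVP in the gas phase. Beside it stands a 21.0 kcal/mol barrier in electronic energy above the minimum at the reactant end of the path at ωB97M-V/def2-TZVP//B3LYP-D3(BJ)/def2-SVP in the gas phase.

What do C5-C4 and C6-O9 measure on the far side of the saddle point? At 48% of the stretch of the path in which the bonds change the electronic energy at B3LYP-D3(BJ)/def2-SVP in the gas phase is 13.5 kcal/mol above the minimum at the reactant end of the path, with C5-C4 at 1.91 Å (bond order 0.45), C6-O9 at 2.01 Å (0.28). The point at 48% of that stretch is not the path's end: its energy stands 67.2 kcal/mol above the minimum at the product end of the path. For the step as drawn, the calculation gives a reaction energy of -53.7 kcal/mol in electronic energy between the minima at the two ends of the path at B3LYP-D3(BJ)/def2-SVP in the gas phase.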